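I start with the drawing: `C[C:8]#[N+:2][N-:7]c1ccccc1.Cl[C:3]#[CH:1]>>C[c:8]1[n:2][n:7](-c2ccccc2)[c:3](Cl)[cH:1]1`. On the left stand two partners. In one partner, C8 carries a methyl group and is drawn triple-bonded to N2. N2 carries the formal positive charge and sits between C8 and N7. N7 carries the formal negative charge and a phenyl ring. In the other partner, C3 carries a chlorine atom and C1 carries a hydrogen atom. C1 and C3 are joined by a triple bond. On the right of the arrow, C3 still holds its chlorine and C1 still holds its hydrogen. The methyl group stays on C8, and the phenyl ring stays on N7.

As drawn, from left to right, this step is a 1,3-dipolar cycloaddition of a nitrile imine to an alkyne.

Now I count bonds. C8-C1 forms. N7-C3 forms. That makes two new bonds, and I see no bond drawn as breaking. The drawn product holds a new five-membered ring with a phenyl ring on it. I walk round that ring: C8, N2, N7, C3, C1, and back to C8. So the carbon with the methyl group ends up bonded to the carbon with the hydrogen. And the nitrogen with the phenyl ring ends up bonded to the carbon with the chlorine. C8-N2 and C1-C3 are the two triple bonds of the partners.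

I need my convention before any number. Unless something else is named, barriers are counted from the complex of the two partners and given in electronic energy, in the gas phase, at B3LYP-D3(BJ)/def2-SVP. Also, bond orders are Wiberg bond orders in the IAO basis.

I put my eye on C8-C1 and N7-C3. In the calculation, at 1% of the stretch of the path in which the bonds change, the electronic energy at B3LYP-D3(BJ)/def2-SVP in the gas phase is 6.6 kcal/mol above the complex of the two partners, with C8-C1 at 2.57 Å (bond order 0.08), N7-C3 at 2.71 Å (0.06).

Where does the transition state lie? The transition state lies at 17% of the stretch of the path in which the bonds change.

How high is it? The calculation finds a barrier that comes to 8.7 kcal/mol in electronic energy above the complex of the two partners at B3LYP-D3(BJ)/def2-SVP in the gas phase. Beside it stands a barrier that comes to 10.7 kcal/mol in electronic energy above the complex of the two partners at ωB97M-V/def2-TZVP//B3LYP-D3(BJ)/def2-SVP in the gas phase.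

Is this transition state early or late? Early or late is judged here by the bond orders: on average the two forming bonds have come 14% of their way at the transition state (early under 40%, late over 60%), which makes it early; the place on the way, in per cent of the stretch, is a second measure. The path has a single stage.

Then I return to C8-C1 and N7-C3. In the computed path, at 96% of the stretch of the path in which the bonds change, the electronic energy at B3LYP-D3(BJ)/def2-SVP in the gas phase is 88.4 kcal/mol below the complex of the two partners, with C8-C1 at 1.46 Å (bond order 1.22), N7-C3 at 1.49 Å (1.11). The point at 96% of that stretch is not the path's end: its energy stands 16.9 kcal/mol above the minimum at the product end of the path. In the calculation, the step has a reaction energy that comes to -105.3 kcal/mol in electronic energy between the minima at the two ends of the path at B3LYP-D3(BJ)/def2-SVP in the gas phase.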